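`N#CC[C:4]#[N+:7][S-:1].CO/[CH:9]=[CH:2]/C=O>>CO[C@@H:9]1[C:4](CC#N)=[N:7][S:1][C@H:2]1C=O`

`FC(F)[C:4]#[N+:7][S-:1].CO/[CH:9]=[CH:2]/C=O>>CO[C@H:9]1[C:4](C(F)F)=[N:7][S:1][C@@H:2]1C=O`

The two reactions drawn here belong to one class: read from left to right, each is a 1,3-dipolar cycloaddition of a nitrile sulfide to an alkene.

The one change in constitution between the two drawings sits on C4: the cyanomethyl member carries a cyanomethyl group there, the difluoromethyl member a difluoromethyl group. The cyanomethyl group reaches C4 through its methylene carbon, the difluoromethyl group through the carbon that bears both fluorines. Everything else is drawn alike, except that the products are shown with opposite configurations at both C9 and C2; the hand is arbitrary, as each reaction gives both enantiomers. In each member the nitrile sulfide is a chain of three atoms, C4, N7 and S1, with C4 triple-bonded to N7, a formal positive charge on N7 and a formal negative charge on S1. The partner in both is the same alkene: C9 bears a methoxy group and C2 bears a formyl group. Two bonds form, C4-C9 and S1-C2, tying the ends of the three-atom chain to the two alkene carbons. No bond breaks outright. C9-C2 drops to a single bond, and C4-N7 is drawn as a double bond in the product. The changed group stands on an atom that gains a bond. Each product is a neutral five-membered ring of C4, N7, S1, C2 and C9, with sulfur bonded to nitrogen, the methoxy group on C9 and the formyl group on C2.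

Which barrier is the lower is said only for gaps over 1.0 kcal/mol; the barriers are given in electronic energy, all of them at B3LYP-D3(BJ)/def2-SVP; each structure is the one optimised in the gas phase, with the solvent model added by a single-point calculation; both members' barriers are counted from the separated molecules.

In the gas phase the calculation gives 2.4 kcal/mol for the cyanomethyl member and 3.9 kcal/mol for the difluoromethyl member: the two lie 1.5 kcal/mol apart, and the cyanomethyl member has the lower barrier.

The barriers in a conductor-like polarizable continuum model of toluene are 5.0 kcal/mol for the cyanomethyl member and 5.5 kcal/mol for the difluoromethyl member: 0.5 kcal/mol apart, and so too close to call.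

From the gas phase to the conductor-like model of toluene the cyanomethyl member's barrier moves by +2.6 kcal/mol and the difluoromethyl member's by +1.6 kcal/mol; the difluoromethyl member's barrier less the cyanomethyl member's makes a gap of +1.5 kcal/mol before the change and of +0.5 kcal/mol after, a move of 1.0 kcal/mol.

Taking the counted pairs of the class together, 522 pairs of 364 reactions, the median size of a barrier's move is 1.5 kcal/mol, that of a gap's move 0.3 kcal/mol; 0.6 kcal/mol or less is the move of eight gaps in ten; of the 284 pairs whose gap is called in the gas phase, the order in the conductor-like model of toluene is the same in 258, the reverse in none and too close to call in 26; this pair is one of those counted.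

Should a further pair of this class come up, the gap in the gas phase carries over to the conductor-like model of toluene as it is, within 0.6 kcal/mol in eight cases of ten; the barriers themselves move at least twice as far: 1.5 kcal/mol in the median against 0.3 kcal/mol; none of these numbers says how accurate the continuum model is.

Worked on this pair: a move of 1.0 kcal/mol, beyond the allowance of 0.6 kcal/mol; the order of the two is called in the gas phase and too close to call in the conductor-like model of toluene.

How often such an estimate holds was counted on some computed cases of the class; for further cases it may hold less often.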